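`F/[CH:9]=[CH:2]/[CH:8]=[CH2:7].Fc1c(F)c(F)c(C[CH:4]=[O:5])c(F)c1F`

Both reactions use the same aldehyde, `Fc1c(F)c(F)c(C[CH:4]=[O:5])c(F)c1F`, with carbonyl carbon C4, oxygen O5, and a methylene arm leading to a benzene ring that carries five fluorines. Both also use a four-carbon diene, and both close a six-membered ring containing one oxygen: C7-C4 forms at one end of the diene, and C9-O5 forms at the other.

The fluoro member runs `F/[CH:9]=[CH:2]/[CH:8]=[CH2:7].Fc1c(F)c(F)c(C[CH:4]=[O:5])c(F)c1F>>Fc1c(F)c(F)c(C[C@H:4]2[CH2:7][CH:8]=[CH:2][C@@H:9](F)[O:5]2)c(F)c1F`, and the hydrogen member runs `[CH2:7]=[CH:8][CH:2]=[CH2:9].Fc1c(F)c(F)c(C[CH:4]=[O:5])c(F)c1F>>Fc1c(F)c(F)c(C[C@@H:4]2[CH2:7][CH:8]=[CH:2][CH2:9][O:5]2)c(F)c1F`. The one change sits on C9: a fluorine in the fluoro member, a hydrogen in its place in the hydrogen member. That carbon is itself a reacting atom. It gains the bond to O5. In the fluoro product, one ring carbon holds both the fluorine and the ring oxygen. C7, at the other end of the diene, carries the same two hydrogens in both members.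

Two questions are open. What does this swap do to the barrier? And what happens at the transition state to the bond being made at the carbon that was changed?

One convention covers the energies: unless the sentence names something else, read every energy as electronic energy at ωB97M-V/def2-TZVP on geometries from B3LYP-D3(BJ)/def2-SVP in the gas phase and every barrier as measured from the separated molecules. The calculation finds that going from the hydrogen member to the fluoro member lowers the barrier in electronic energy above the separated molecules at ωB97M-V/def2-TZVP//B3LYP-D3(BJ)/def2-SVP in the gas phase by 3.6 kcal/mol, from 24.1 kcal/mol to 20.5 kcal/mol.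

Now the transition states, each endo, each with a ring of six reacting atoms. A word on the bonds: the bond orders are of Wiberg's kind, in the IAO basis, at B3LYP-D3(BJ)/def2-SVP. The fluorine stands on C9. How does C9-O5 compare with the other new bond, C7-C4, in the fluoro member? In the optimised structure, at the transition state of the fluoro member, C9-O5 is less advanced than C7-C4.

What do the forming bonds look like with the two members side by side? The two members are about the same in the C7-C4 distance, the C9-O5 distance and the mean share of their change in bond order that the two forming bonds have made, all at the transition state. How evenly do the two bonds change in each member? On that computed measure, the synchronicity at the transition state of the fluoro member, 0.75, is smaller than that at the transition state of the hydrogen member, 0.85.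

Where does the step end? In both products C4-O5 drops to a single bond, as do C7-C8 and C2-C9, and C8-C2 rises to a double bond. The energy of the whole step comes next: the reaction energy in electronic energy between the separate, relaxed molecules of the two sides at ωB97M-V/def2-TZVP//B3LYP-D3(BJ)/def2-SVP in the gas phase for the hydrogen member, -29.1 kcal/mol, is higher than that for the fluoro member, -36.5 kcal/mol.

Back to the barriers: the barrier in electronic energy above the separated molecules at B3LYP-D3(BJ)/def2-SVP in the gas phase for the hydrogen member, 17.3 kcal/mol, is higher than that for the fluoro member, 14.0 kcal/mol.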